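`[Rh+2:6]<-1<-2<-3<-4(<-[n:1]5c(nc(Cc6ccccc6)c(c5C)C(=O)OC)-c5nccc[cH:3]5)([O:4]C(C)=[O:2])<-[cH-]5[cH]1[cH]2[cH]4[cH]53`

Across this step the cyclopentadienyl ring stays on Rh6, N1 of the pyrimidine ring stays attached to the metal, and O4 keeps its place there, while the methyl, ester and benzyl groups hold their positions on the pyrimidine. The step is drawn here: `[Rh+2:6]<-1<-2<-3<-4(<-[n:1]5c(nc(Cc6ccccc6)c(c5C)C(=O)OC)-c5nccc[cH:3]5)([O:4]C(C)=[O:2])<-[cH-]5[cH]1[cH]2[cH]4[cH]53>>[Rh+2:6]1<-2<-3<-4<-5(<-[O:4]=C(C)[OH:2])(<-[cH]6[cH-]5[cH]2[cH]3[cH]46)<-[n:1]2c(c(C(=O)OC)c(Cc3ccccc3)nc2-c2nccc[c:3]12)C`. In kind, the step is a metalation of an aromatic carbon by rhodium, with the proton passed to a bound carboxylate. In the drawing Rh6-C3 and H3-O2 form while C3-H3 breaks. Behind both energies and geometries stands OrbMol v2, a neural network potential. The ligands on Rh6 at the start include cyclopentadienyl and acetate. At the start O4 is the singly bonded acetate oxygen on the metal, and O2 is its carbonyl partner on the same carbon. At the start C3 is within reach of Rh6, a contact that is not drawn. The whole is a singly charged cation, taken without a counterion. The remaining steps of the cycle were left out. Opening the carboxylate chelate comes before this step and is not in the barrier.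

The forecaster, given the kind of step, the drawing and a short note on the start but no number, took this as a concerted hydrogen transfer assisted by acetate, with much of the organisation cost paid at the start, the ring already turned towards rhodium and the basic oxygen O2 near H3. The forecaster reasoned that the cationic metal polarised C3-H3 strongly, that the bare cyclopentadienyl ring left rhodium more electrophilic than a methylated ring would, and that the electron-poor pyridine ring made H3 fairly acidic, all of which pointed to a modest barrier. Against that the forecaster set C3 as a poor donor to the metal, the rotation of the pyridine ring towards coplanarity with the pyrimidine that the chelate demanded, and the press of the methyl beside N1 on the cyclopentadienyl ring, with the ester and benzyl groups twisting the pyrimidine a little. For the product the forecaster weighed a strong rhodium-aryl bond, a strong oxygen-hydrogen bond in place of the carbon-hydrogen bond and a neutral acetic acid held through O4 against the lost ionic attraction between rhodium and acetate, and judged the balance mildly downhill. At the transition state the forecaster pictured the metal-carbon bond almost formed and H3 roughly midway in transfer, slightly nearer C3.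

OrbMol v2 imitates ωB97M-V/def2-TZVPD, and a small network trained at that level on like steps corrected the electronic energies. The electronic energies contain no zero-point energy, while a hydrogen moves in this step. Values are gas-phase electronic energy, measured from the first minimum. The calculation gave a 5.6 kcal/mol barrier. One initial conformer lies behind the barrier. For the barrier the forecast was 12.0 kcal/mol, 6.4 kcal/mol too high. The second minimum sits 14.2 kcal/mol below the first, which leaves 19.8 kcal/mol for the reverse step. For end minus start the forecast came to -3.0 kcal/mol, 11.2 kcal/mol too high. Rh6-C3 is 2.51 Å in the first minimum, 2.20 Å in the transition state and 2.02 Å in the second minimum. The guess of 2.20 Å for Rh6-C3 at the saddle point met the computed value. C3-H3 passes from 1.09 Å in the first minimum to 1.27 Å in the transition structure. The guess for C3-H3 at the transition state, 1.33 Å, ended up 0.06 Å too long. H3-O2 is 1.40 Å at the transition state and 0.98 Å in the second minimum, and the angle C3-H3-O2 is 166° at the saddle. Rh6-O4 measures 2.07 Å at the saddle point, against 2.03 Å in the first minimum and 2.14 Å in the second minimum, and at the transition state the angle O4-Rh6-C3 comes to 101°. In the end drawing Rh6, N1 and C3 belong to a five-membered ring. The angle N1-Rh6-C3 is 78° at the transition state and 79° in the second minimum.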